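`C1CC1[N+:8](=[CH2:1])[O-:9].c1coc(C[C:6]#[CH:2])n1`

Let us start with what sits on the reacting atoms, before anything moves. On one partner, N8 carries a cyclopropyl group and a formal positive charge. Its neighbour C1 is a bare methylene end, and its other neighbour O9 bears the formal negative charge. On the other partner, C2 is the terminal alkyne carbon with its hydrogen, and C6 carries a methylene linker to an oxazole ring. We write the step on the board as drawn: `C1CC1[N+:8](=[CH2:1])[O-:9].c1coc(C[C:6]#[CH:2])n1>>c1coc(C[C:6]2=[CH:2][O:9][N:8](C3CC3)[CH2:1]2)n1`. As drawn, from left to right, this step is a 1,3-dipolar cycloaddition of a nitrone to an alkyne.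

We read the changes straight off the drawing. Two bonds form, C1-C6 and O9-C2. C1-N8 drops to a single bond, and the triple bond C6-C2 is left as a double bond. The product holds a ring of five atoms, with the cyclopropyl group still on N8.

How high should the climb be? From the structures one would expect neither partner to be strongly activated. The forecaster reasoned that an alkyl group on the alkyne would not lower its empty orbital. It pictured a concerted and fairly synchronous addition. The forecaster argued that trading two weak pi bonds for two new single bonds should make the step strongly exothermic. It expected the alkyne to go further downhill than an alkene would.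

Now we put numbers on the board, and unless something else is named, an energy here is an electronic energy at ωB97M-V/def2-TZVP on geometries from B3LYP-D3(BJ)/def2-SVP in the gas phase and a barrier is counted from the separated molecules. For the height of the saddle point, the calculation gives a barrier that comes to 12.6 kcal/mol in electronic energy above the separated molecules at ωB97M-V/def2-TZVP//B3LYP-D3(BJ)/def2-SVP in the gas phase. The blind forecast of 16.0 kcal/mol for the barrier in electronic energy above the separated molecules at ωB97M-V/def2-TZVP//B3LYP-D3(BJ)/def2-SVP in the gas phase came out 3.4 kcal/mol too high.

We now walk through the kinds of energy, starting from that bare electronic value. Next on the board comes a barrier that comes to 14.1 kcal/mol in electronic energy with zero-point energy above the separated molecules at ωB97M-V/def2-TZVP//B3LYP-D3(BJ)/def2-SVP in the gas phase. The enthalpy entry is a barrier that comes to 13.5 kcal/mol in enthalpy above the separated molecules at ωB97M-V/def2-TZVP//B3LYP-D3(BJ)/def2-SVP in the gas phase. Going from electronic energy to enthalpy at B3LYP-D3(BJ)/def2-SVP in the gas phase moves the barrier, counted from the separated molecules, by 0.9 kcal/mol: the two values count as about the same.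

Next comes the quantity that enters a rate constant, the cost of reaching the saddle point with the thermal motions of the molecules counted in. Our first free-energy entry is a barrier that comes to 26.9 kcal/mol in free energy (harmonic, 1 atm) above the separated molecules at ωB97M-V/def2-TZVP//B3LYP-D3(BJ)/def2-SVP in the gas phase. The treatment of low modes brings in a barrier that comes to 27.8 kcal/mol in free energy (low modes after Grimme, 1 atm) above the separated molecules at ωB97M-V/def2-TZVP//B3LYP-D3(BJ)/def2-SVP in the gas phase. The standard state comes next, with a barrier that comes to 25.0 kcal/mol in free energy (harmonic, 1 M) above the separated molecules at ωB97M-V/def2-TZVP//B3LYP-D3(BJ)/def2-SVP in the gas phase. With both choices made, we have a barrier that comes to 26.0 kcal/mol in free energy (low modes after Grimme, 1 M) above the separated molecules at ωB97M-V/def2-TZVP//B3LYP-D3(BJ)/def2-SVP in the gas phase.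

Now we keep the geometries and change the level. The barrier in electronic energy above the separated molecules in the gas phase, always with the saddle point and the minima on both sides as optimised at B3LYP-D3(BJ)/def2-SVP, comes to 7.1 kcal/mol at B3LYP-D3(BJ)/def2-SVP, 12.2 kcal/mol at M06-2X/6-311+G(d,p), 10.2 kcal/mol at PBE0-D3(BJ)/def2-TZVP and 12.6 kcal/mol at ωB97M-V/def2-TZVP. Two shifts against the level of the geometries go up beside that line. Going from B3LYP-D3(BJ)/def2-SVP to M06-2X/6-311+G(d,p)//B3LYP-D3(BJ)/def2-SVP, in electronic energy in the gas phase, raises the barrier, counted from the separated molecules, by 5.1 kcal/mol. Going from B3LYP-D3(BJ)/def2-SVP to PBE0-D3(BJ)/def2-TZVP//B3LYP-D3(BJ)/def2-SVP, in electronic energy in the gas phase, raises the barrier, counted from the separated molecules, by 3.1 kcal/mol.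

Now to where the step leads. The path ends with a reaction energy of -41.5 kcal/mol in electronic energy between the minima at the two ends of the path at ωB97M-V/def2-TZVP//B3LYP-D3(BJ)/def2-SVP in the gas phase. We also write down a reaction energy of -39.5 kcal/mol in electronic energy between the minima at the two ends of the path at B3LYP-D3(BJ)/def2-SVP in the gas phase. The final entry is a reaction energy of -51.5 kcal/mol in electronic energy between the separate, relaxed molecules of the two sides at ωB97M-V/def2-TZVP//B3LYP-D3(BJ)/def2-SVP in the gas phase. The blind forecast of -45.0 kcal/mol for the reaction energy in electronic energy between the separate, relaxed molecules of the two sides at ωB97M-V/def2-TZVP//B3LYP-D3(BJ)/def2-SVP in the gas phase came out 6.5 kcal/mol too high.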